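`[Au+:7]<-1(<-[C:6](C)#[C:2]1c1c(c(NC(C2CCOCC2)=[O:5])cc(c1)-c1ccncc1)[NH2:4])<-[P:1](C)(C)C>>[Au:7]([C:2]1c2c([NH2+:4][C:6]=1C)c(cc(-c1ccncc1)c2)NC(=[O:5])C1CCOCC1)<-[P:1](C)(C)C`

Start at the far end of the drawing, at the oxane ring. Its carbon opposite the ring oxygen carries the amide carbonyl with O5, and the amide nitrogen sits on a benzene ring. The neighbouring ring carbon holds N4, an amine nitrogen with H4 on it, and the next carbon along carries the alkyne C2-C6, with C2 on the ring and a methyl group on C6. A pyridine ring, joined through the carbon opposite its nitrogen, sits on the benzene carbon opposite the one holding N4. That leaves the metal at the end of the walk: Au7 holds C2-C6 side-on. The ligands on Au7 at the start include trimethylphosphine. The step is the attack of an ortho heteroatom on an aryl alkyne bound to gold. As drawn, C6-N4 forms, and Au7-C6 breaks. OrbMol v2 (a neural network potential) yielded both geometries and energies. The complex bears a single positive charge overall, and no counterion was included.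

The forecaster was given the drawing, the kind of step, the method and a note on the starting form, but no number. The forecaster pictured N4 attacking C6 from the side away from gold, while the metal slipped toward C2 and ended as a sigma-bound vinyl on a fairly electrophilic but not extreme cation. The forecaster judged N4 a weak nucleophile, its lone pair shared with a ring carrying an electron-poor pyridyl group and an acylamino group. It reasoned that the tight bend of a five-membered endo closure and the methyl on C6 added to the case for a moderate climb rather than a negligible one. The neighbouring amide seemed a help, as the hydrogens on an increasingly positive N4 could reach carbonyl O5 in a hydrogen bond at the saddle point and in the product. It judged that the product, with its proton kept, left the charge on a poorly stabilised nitrogen without full pyrrole-type aromaticity. The forecaster weighed that against the new carbon-nitrogen and gold-carbon sigma bonds and settled on a step only slightly downhill, with a mid-to-late saddle point.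

Now the calculation, geometry first, starting at the new bond. C6-N4 is 2.42 Å at the saddle and 1.50 Å after the step. At the transition state Au7-C6 stands at 2.67 Å; it is 2.29 Å before the step and 3.06 Å after the step. Next, the metal's other carbon. At the transition state Au7-C2 reads 2.12 Å; it is 2.27 Å before the step and 2.07 Å after the step. Then the alkyne itself. C2-C6 measures 1.25 Å at the saddle point, against 1.23 Å before the step and 1.34 Å after the step. Before the step the angle Au7-C2-C6 is 75°, at the saddle point 101°, after the step 127°. On the phosphorus side, two readings. The angle P1-Au7-C2 is 174° at the transition state and 180° after the step. Before the step Au7-P1 is 2.30 Å, at the transition state 2.30 Å, after the step 2.31 Å. The last one to note links the amine and the amide. H4···O5 is 1.9 Å before the step, 1.9 Å at the saddle and 1.7 Å after the step. Time to score the geometry. The guess for C6-N4 at the saddle, 2.03 Å, turned out 0.39 Å too short. On Au7-C6 at the saddle point the forecaster said 2.65 Å, which is 0.02 Å too short.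

On to the energies. OrbMol v2 aims to copy ωB97M-V/def2-TZVPD; a small network trained at that level on similar steps corrected the electronic energies. The electronic energies hold no zero-point energy. Gas-phase electronic energy is meant, measured from the starting form. This step has a 9.1 kcal/mol barrier. One starting conformer lies behind the barrier. For the barrier the forecast came to 14.0 kcal/mol, 4.9 kcal/mol too high. The end lies 19.7 kcal/mol below the start. The product faces a barrier that comes to 28.8 kcal/mol for the way back. For end minus start the forecast was -4.0 kcal/mol, 15.7 kcal/mol too high. This is a single step of the cycle, from a complex treated as formed.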